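`N#C[C:2]#[N+:3][O-:5].O=C1C=CC(=O)[CH:7]=[C:8]1F`

The bonds change in a ring of five atoms at the saddle point: C2, N3, O5, C8 and C7. Three of them come from `N#C[C:2]#[N+:3][O-:5]`, where C2 carries a cyano group, N3 bears the formal positive charge and O5 the negative one. The other two come from `O=C1C=CC(=O)[CH:7]=[C:8]1F`, a six-membered ring with two carbonyl groups, in which C8 carries the fluorine and C7 a hydrogen.

What has to happen for `N#C[C:2]1=[N:3][O:5][C@:8]2(F)C(=O)C=CC(=O)[C@H:7]12` to result? C2-C7 forms and O5-C8 forms, both in the same step. C2-N3 drops to a double bond. C7-C8 drops to a single bond. The product as drawn has a new five-membered ring joined to the six-membered one along the bond between these two carbons.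

The structures say which bonds change, and nothing about the cost. A sceptic asks at once: a barrier at which level, in which medium, counted from where? On that point, the level is B3LYP-D3(BJ)/def2-SVP in the gas phase and the energies are given in electronic energy, unless something else is named; a barrier is counted from the separated molecules. The saddle point and the minima were optimised there, and every other level enters as a single point on those structures.

How high is the climb at the geometry's own level, and what do the other four levels give? The answer comes as one series: with the saddle point and the minima on both sides kept as optimised at B3LYP-D3(BJ)/def2-SVP, the barrier in electronic energy above the separated molecules in the gas phase comes to 10.1 kcal/mol at B3LYP-D3(BJ)/def2-SVP, 8.3 kcal/mol at B3LYP-D3(BJ)/6-31G(d), 13.5 kcal/mol at ωB97M-V/def2-TZVP, 14.8 kcal/mol at ωB97X-D/6-311+G(d,p) and 13.5 kcal/mol at ωB97X-D/def2-SVP.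

What is released once both bonds are closed? At the geometry's own level the step has a -35.4 kcal/mol reaction energy in electronic energy between the separate, relaxed molecules of the two sides at B3LYP-D3(BJ)/def2-SVP in the gas phase. The second basis set with the same functional yields a -39.0 kcal/mol reaction energy in electronic energy between the separate, relaxed molecules of the two sides at B3LYP-D3(BJ)/6-31G(d)//B3LYP-D3(BJ)/def2-SVP in the gas phase. Next stands a -46.7 kcal/mol reaction energy in electronic energy between the separate, relaxed molecules of the two sides at ωB97M-V/def2-TZVP//B3LYP-D3(BJ)/def2-SVP in the gas phase. The two remaining levels give a -41.7 kcal/mol reaction energy in electronic energy between the separate, relaxed molecules of the two sides at ωB97X-D/6-311+G(d,p)//B3LYP-D3(BJ)/def2-SVP in the gas phase and a -44.0 kcal/mol reaction energy in electronic energy between the separate, relaxed molecules of the two sides at ωB97X-D/def2-SVP//B3LYP-D3(BJ)/def2-SVP in the gas phase.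

By how much does each barrier differ from that of the geometry's own level? Taken in the same order, going from B3LYP-D3(BJ)/def2-SVP to B3LYP-D3(BJ)/6-31G(d)//B3LYP-D3(BJ)/def2-SVP, in electronic energy in the gas phase, lowers the barrier, counted from the separated molecules, by 1.8 kcal/mol. Then, going from B3LYP-D3(BJ)/def2-SVP to ωB97M-V/def2-TZVP//B3LYP-D3(BJ)/def2-SVP, in electronic energy in the gas phase, raises the barrier, counted from the separated molecules, by 3.5 kcal/mol. Likewise, going from B3LYP-D3(BJ)/def2-SVP to ωB97X-D/6-311+G(d,p)//B3LYP-D3(BJ)/def2-SVP, in electronic energy in the gas phase, raises the barrier, counted from the separated molecules, by 4.7 kcal/mol. Finally, going from B3LYP-D3(BJ)/def2-SVP to ωB97X-D/def2-SVP//B3LYP-D3(BJ)/def2-SVP, in electronic energy in the gas phase, raises the barrier, counted from the separated molecules, by 3.4 kcal/mol.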